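In `C[C:4](=[O:3])[N:2](C)[Si:8](C)(C)c1ccco1>>C/[C:4]([O:3][Si:8](C)(C)c1ccco1)=[N:2]\C`, Si8-O3 forms. Si8-N2 breaks. As drawn, from left to right, this step is a 1,3-shift of a silyl group from nitrogen to oxygen.

The reactant, `C[C:4](=[O:3])[N:2](C)[Si:8](C)(C)c1ccco1`, is an acetamide with a silyl group on its nitrogen. N2 carries three groups: a methyl group, the carbonyl carbon C4 and Si8. C4 carries a methyl group, N2 and O3, and the bond from C4 to O3 is drawn as the carbonyl double bond. O3 is bonded to C4 alone, and it has a free place for a new bond. Si8 has four groups around it: N2, two methyl groups and a furan ring, attached through the ring carbon next to the ring oxygen. That five-membered ring keeps all its bonds in this step, and so do the methyl groups on Si8, N2 and C4.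

Two further bonds change their order: N2-C4 rises to a double bond, and C4-O3 drops to a single bond. In the product, `C/[N:2]=[C:4](\C)[O:3][Si:8](C)(C)c1ccco1`, O3 now bears Si8 and C4, while N2 bears its methyl group and a double bond to C4. As drawn, the methyl group on N2 and the methyl group on C4 stand on the same side of that new double bond. Both molecules are neutral, with no formal charge on any atom, and they are isomers: the same atoms, joined differently.

The geometries come from B3LYP-D3(BJ)/def2-SVP; the barriers, electronic energies in the gas phase, count from the reactant at its lowest located minimum. The barrier of this step: 16.6 kcal/mol at B3LYP/def2-SVP; 17.1 kcal/mol at B3LYP-D3(BJ)/def2-SVP; the move, +0.5 kcal/mol. Its class, 77 steps computed alike, has a median of +1.0 kcal/mol for that change, with eight of ten from +0.5 kcal/mol to +1.5 kcal/mol: this step lies at the lower edge of that span. The barrier at B3LYP/def2-SVP with the class's median added came within 0.5 kcal/mol of the barrier at B3LYP-D3(BJ)/def2-SVP in eight of ten or more of these steps: allow for as much on a next step of the class. This step's own sum, 17.6 kcal/mol, misses its barrier at B3LYP-D3(BJ)/def2-SVP by 0.5 kcal/mol: within the allowance.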